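Bonds to make in `Clc1ccc([C:4]#[N+:2][S-:8])cc1.c1coc([C:6]#[CH:3])n1>>Clc1ccc(-[c:4]2[n:2][s:8][c:6](-c3ncco3)[cH:3]2)cc1`: C4-C3 and S8-C6. Nothing breaks outright. C4-N2 and C3-C6 are each drawn triple on the left and each ends up as a ring bond on the right.

Take the left partner. It is a nitrile sulfide: C4 carries the para-chlorophenyl ring and is triple-bonded to N2, and N2 is bonded to S8. As drawn, N2 bears the plus charge and S8 the minus charge. So C4, N2 and S8 are the three-atom unit of the new ring, and its two ends, C4 and S8, are where the new bonds go.

The right partner is a terminal alkyne. C3 carries the one hydrogen. C6 carries the oxazole ring, attached through the ring carbon that lies between oxygen and nitrogen. C3 and C6 are the two-atom unit. Three atoms plus two make a five-membered ring, closed by two new bonds, so this is a cycloaddition.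

Which end goes to which? There are two ways to join the partners, and the product as drawn says which one this is: C4 bonds to C3, the carbon with the hydrogen, and S8 bonds to C6, the carbon with the oxazole. The product ring runs C4, N2, S8, C6, C3 and back to C4, which makes it an isothiazole. N2 and S8 stay joined. C3 keeps its hydrogen and ends up between the two ring carbons that bear the aryl groups. No atom leaves, and the formal charges on N2 and S8 are gone in the product as drawn.

How high is the barrier to closing this ring?

Energies are electronic, at B3LYP-D3(BJ)/def2-SVP; the barrier is counted from the complex of the two partners; each number in a solvent rests on single points at the gas-phase geometries and is set against the gas phase; 0.5 kcal/mol or less counts as about the same. The calculation finds for this ring closure a barrier of 14.4 kcal/mol in the gas phase. For acetonitrile, the conductor-like model raises the barrier by 0.4 kcal/mol; SMD leaves it unchanged to the tenth of a kcal/mol: both count as about the same as in the gas phase. For toluene, the conductor-like model raises the barrier by 0.3 kcal/mol; SMD lowers it by 0.1 kcal/mol: both count as about the same as in the gas phase. In the conductor-like model the barrier comes out about the same in acetonitrile and in toluene: 0.1 kcal/mol apart. By charge is meant the IAO charge. The labelled atoms, as drawn, are C4, N2 and S8 of the nitrile sulfide and C3 and C6 of the alkyne: C4-C3 and S8-C6 are the new bonds, and the triple bonds C4-N2 and C3-C6 become ring bonds of the product. At the transition state the labelled atoms bear about as much charge, signs aside, as at the reactant end of the path. Take 100 steps computed alike whose labelled atoms bear about as much charge, signs aside, at the transition state: acetonitrile in the conductor-like model lowers the barrier in 51 of them, leaves it about the same in 33 and raises it in 16; this step is among the 33 with about the same barrier; in SMD acetonitrile leaves this step's barrier about the same.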